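`O=[S@@:6]1[O:8][CH2:4][CH:2]=[CH:1][C@H:7]1c1ccccc1F`

Notes to self on one saddle point. From the drawing: C7 carries the fluorophenyl group, with its fluorine ortho, and is bonded to S6. S6 bears a doubly bonded oxygen outside the ring and is bonded to the ring oxygen O8. O8 leads to the methylene carbon C4, and C2 and C1 are the two alkene carbons that link C4 back to C7. The ring as drawn has six atoms.

The step: `O=[S@@:6]1[O:8][CH2:4][CH:2]=[CH:1][C@H:7]1c1ccccc1F>>O=[S:6]=[O:8].Fc1ccccc1/[CH:7]=[CH:1]/[CH:2]=[CH2:4]`

C7-S6 and C4-O8 break. C1-C2 drops to a single bond, C7-C1 and C2-C4 rise to double bonds, and O8-S6 gains double-bond character. As drawn, from left to right, this step is a retro-hetero-Diels-Alder loss of sulfur dioxide from a sultine to a diene. The transition state here is the exo one, and its reacting atoms form a ring of six.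

The forecaster reasoned that C4-O8 would be weaker than an ordinary ether bond, with O8 attached to sulfur. The benzylic C7-S6 should also be primed to loosen. The forecaster expected the aryl group on C7 to stabilise developing radical or cationic character there. The ortho fluorine should change little. The forecaster thought the ring thermally fragile and expected the barrier to reflect that.

For the whole step, the forecaster reasoned that the fragmentation would trade two sigma bonds for a carbon-carbon pi bond and a sulfur-oxygen pi bond. It reasoned that sulfur dioxide would be a very stable small molecule and that the diene would gain conjugation with the aryl ring. The forecaster expected the step to be uphill in electronic energy all the same, and it thought the weak ring bonds would temper the cost.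

Convention for these notes: energies are given in electronic energy at ωB97M-V/def2-TZVP//B3LYP-D3(BJ)/def2-SVP in the gas phase, unless something else is named, and a barrier is counted from the reactant at its lowest located minimum.

The calculation arrives at a barrier of 26.7 kcal/mol in electronic energy above the reactant at its lowest located minimum at ωB97M-V/def2-TZVP//B3LYP-D3(BJ)/def2-SVP in the gas phase. The blind forecast of 24.0 kcal/mol for the barrier in electronic energy above the reactant at its lowest located minimum at ωB97M-V/def2-TZVP//B3LYP-D3(BJ)/def2-SVP in the gas phase came out 2.7 kcal/mol too low.

Now the kinds of energy, starting from that bare electronic number. Zero-point energy brings a barrier of 25.0 kcal/mol in electronic energy with zero-point energy above the reactant at its lowest located minimum at ωB97M-V/def2-TZVP//B3LYP-D3(BJ)/def2-SVP in the gas phase. Enthalpy brings a barrier of 25.2 kcal/mol in enthalpy above the reactant at its lowest located minimum at ωB97M-V/def2-TZVP//B3LYP-D3(BJ)/def2-SVP in the gas phase. Next comes a barrier of 24.9 kcal/mol in free energy (harmonic, 1 atm) above the reactant at its lowest located minimum at ωB97M-V/def2-TZVP//B3LYP-D3(BJ)/def2-SVP in the gas phase. The other standard state has a barrier of 24.9 kcal/mol in free energy (harmonic, 1 M) above the reactant at its lowest located minimum at ωB97M-V/def2-TZVP//B3LYP-D3(BJ)/def2-SVP in the gas phase.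

Grimme's treatment of low modes places each vibration's entropy between that of a harmonic oscillator and that of a free rotor, the softer the vibration the closer to the rotor, while zero-point energy and enthalpy stay harmonic. With it the saddle point stands at a barrier of 24.8 kcal/mol in free energy (low modes after Grimme, 1 atm) above the reactant at its lowest located minimum at ωB97M-V/def2-TZVP//B3LYP-D3(BJ)/def2-SVP in the gas phase. Changing the standard state once more leaves a barrier of 24.8 kcal/mol in free energy (low modes after Grimme, 1 M) above the reactant at its lowest located minimum at ωB97M-V/def2-TZVP//B3LYP-D3(BJ)/def2-SVP in the gas phase.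

Same geometries, other levels: the barrier in electronic energy above the reactant at its lowest located minimum in the gas phase, always with the saddle point and the minima on both sides as optimised at B3LYP-D3(BJ)/def2-SVP, comes to 18.3 kcal/mol at B3LYP-D3(BJ)/def2-SVP, 28.7 kcal/mol at M06-2X/6-31G(d), 25.9 kcal/mol at M06-2X/def2-TZVP and 26.7 kcal/mol at ωB97M-V/def2-TZVP. Shift by shift, going from B3LYP-D3(BJ)/def2-SVP to M06-2X/6-31G(d)//B3LYP-D3(BJ)/def2-SVP, in electronic energy in the gas phase, raises the barrier, counted from the reactant at its lowest located minimum, by 10.4 kcal/mol. Likewise, going from B3LYP-D3(BJ)/def2-SVP to M06-2X/def2-TZVP//B3LYP-D3(BJ)/def2-SVP, in electronic energy in the gas phase, raises the barrier, counted from the reactant at its lowest located minimum, by 7.6 kcal/mol.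

Now where the step leads. The path has a reaction energy in electronic energy between the minima at the two ends of the path at B3LYP-D3(BJ)/def2-SVP in the gas phase that comes to 1.8 kcal/mol. It also has a reaction energy in electronic energy between the minima at the two ends of the path at ωB97M-V/def2-TZVP//B3LYP-D3(BJ)/def2-SVP in the gas phase that comes to 1.0 kcal/mol. The step carries a reaction energy in electronic energy between the separate, relaxed molecules of the two sides at ωB97M-V/def2-TZVP//B3LYP-D3(BJ)/def2-SVP in the gas phase that comes to 6.8 kcal/mol. The blind forecast of 6.0 kcal/mol for the reaction energy in electronic energy between the separate, relaxed molecules of the two sides at ωB97M-V/def2-TZVP//B3LYP-D3(BJ)/def2-SVP in the gas phase came out 0.8 kcal/mol too low, which counts as a hit.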